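Let me look at the reacting atoms. I take the chloro member first: `Cl/[CH:1]=[CH:7]/[CH:8]=[CH2:4].CC(=O)[C:2](C)=[CH2:6]>>CC(=O)[C@:2]1(C)[C@H:1](Cl)[CH:7]=[CH:8][CH2:4][CH2:6]1`. The diene is `[CH2:4]=[CH:8]/[CH:7]=[CH:1]/Cl` and the enone is `[CH2:6]=[C:2](C)C(C)=O`. C1 is the diene end that carries the chlorine. C4 is the other diene end, a plain methylene. C7 and C8 are the two inner carbons, and each holds one hydrogen. On the enone, C2 carries a methyl group and an acetyl group. C6 is its methylene end. So one reacting carbon on each side is substituted and one is plain.

Which bonds must form? Two new bonds form. C4-C6 joins the two methylene ends, and C1-C2 joins the two substituted carbons. The reacting atoms make a ring of six atoms: C1, C7, C8, C4, C6 and C2. C8-C7 rises to a double bond. C7-C1 drops to a single bond, and so do C4-C8 and C6-C2. No bond of the acetyl group changes. The group on C1 keeps its bond to C1 as well.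

All four members share this bond change, and the enone stays the same throughout. What varies is the group on C1. The nitro member brings `[CH2:4]=[CH:8]/[CH:7]=[CH:1]/[N+](=O)[O-]`, the bromo member `[CH2:4]=[CH:8]/[CH:7]=[CH:1]/Br`, and the fluoro member `[CH2:4]=[CH:8]/[CH:7]=[CH:1]/F`. The varied group stands directly on a reacting carbon. In the product it sits on C1, right beside C2, the carbon with the methyl and acetyl groups. C1-C2 starts at the carbon that bears the varied group. C4-C6 has that group on neither of its atoms.

I sort the members by the atom bound to C1. Three of them, chloro, bromo and fluoro, put a single halogen atom there. The nitro member puts a nitrogen there, drawn with a formal plus charge and two oxygens, one of them with a formal minus charge. That gives me two groups: three halogens and one nitro.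

What should the barriers do? The forecaster reasoned that this should be a normal-demand reaction, with the enone as the electron-poor partner. The forecaster thought that the diene should be as electron-rich as possible. The forecaster argued that the halogens should withdraw mildly by induction and donate weakly through their lone pairs. It reasoned that they should perturb the diene only modestly. The nitro group was thought to withdraw strongly by induction and by conjugation. The forecaster expected that this would worsen the match with the enone. The forecaster expected that the nitro member would have the highest barrier. The forecaster reasoned that fluorine would be the smallest group and the best lone-pair donor, so it should give the lowest barrier. Chlorine should be larger and a poorer donor, and bromine should be larger still. The forecaster expected that bromine would press on the methyl and acetyl groups on C2. The forecaster expected that the barrier would rise in the order fluoro, chloro, bromo, with nitro above all three.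

Now the numbers. The level is ωB97M-V/def2-TZVP//B3LYP-D3(BJ)/def2-SVP in the gas phase and the energies are given in electronic energy, unless something else is named; a barrier is counted from the separated molecules. The blind forecast that the barriers would rise in the order the fluoro member, the chloro member, the bromo member and the nitro member does not hold: in rising order of the barrier in electronic energy above the separated molecules at ωB97M-V/def2-TZVP//B3LYP-D3(BJ)/def2-SVP in the gas phase: the nitro member, 15.5 kcal/mol; the chloro member, 17.5 kcal/mol, and the bromo member, 17.6 kcal/mol, and the fluoro member, 17.6 kcal/mol, about the same. That leaves me a range of 2.1 kcal/mol between the lowest and the highest value of the barrier in electronic energy above the separated molecules at ωB97M-V/def2-TZVP//B3LYP-D3(BJ)/def2-SVP in the gas phase in the series.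

Does the reaction energy go along with the barrier here? I line up the four members. In rising order of the reaction energy in electronic energy between the separate, relaxed molecules of the two sides at ωB97M-V/def2-TZVP//B3LYP-D3(BJ)/def2-SVP in the gas phase: the bromo member, -45.1 kcal/mol, and the nitro member, -45.1 kcal/mol, and the fluoro member, -45.0 kcal/mol, and the chloro member, -44.2 kcal/mol, about the same.

Next I go to the transition state itself. I start with the bond between the two methylene ends. In rising order of the length of C4-C6 at the transition state: the bromo member, 2.00 Å, and the chloro member, 2.01 Å, and the nitro member, 2.02 Å, about the same; the fluoro member, 2.06 Å. Then I turn to the bond at the carbon that bears the varied group. In rising order of the length of C1-C2 at the transition state: the fluoro member, 2.57 Å; the chloro member, 2.66 Å, and the bromo member, 2.69 Å, and the nitro member, 2.69 Å, about the same.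

Distances are one measure, and bond orders are the other. Bond orders are Wiberg bond orders in the IAO basis, at B3LYP-D3(BJ)/def2-SVP. Where on the path do these structures stand? The transition state is early in all four members.

How far have the two new bonds come? The two forming bonds have made 34% of their change in bond order on average at the transition state of the chloro member, and the two forming bonds have made 33% of their change in bond order on average at the transition state of the nitro member. The two forming bonds have made 34% of their change in bond order on average at the transition state of the bromo member, and the two forming bonds have made 33% of their change in bond order on average at the transition state of the fluoro member.

Which of the two new bonds has moved further? C4-C6 is further along than C1-C2 at the transition state of the chloro member, and at the transition state of the nitro member, C4-C6 is further along than C1-C2. At the transition state of the bromo member, C4-C6 is further along than C1-C2, and C4-C6 is further along than C1-C2 at the transition state of the fluoro member.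

One question remains for me: how evenly do the two bonds change in each member? The calculation has a synchronicity of 0.60 at the transition state of the fluoro member and a synchronicity of 0.55 at the transition state of the chloro member. Beside these I set a synchronicity of 0.54 at the transition state of the bromo member and a synchronicity of 0.52 at the transition state of the nitro member.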